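Which paths lead from the dipole `CC/[CH:4]=[N+:1](/C)[O-:3]` and the alkene `CO[C:5](C)=[CH2:8]` to a ring of five atoms, and what sets their transition states apart?

All four paths share these two starting structures and differ in two choices. In the dipole, C4 is the carbon end and O3 the oxygen end, with N1 in the middle; N1 bears a methyl group and C4 an ethyl group. In the alkene, C5 bears a methyl group and a methoxy group, and C8 is the methylene end.

One choice is which alkene carbon meets which end of the dipole. In `CC/[CH:4]=[N+:1](/C)[O-:3].CO[C:5](C)=[CH2:8]>>CC[C@@H:4]1[N:1](C)[O:3][CH2:8][C@:5]1(C)OC`, C4-C5 forms and O3-C8 forms: these are the substituted carbon at carbon paths. In `CC/[CH:4]=[N+:1](/C)[O-:3].CO[C:5](C)=[CH2:8]>>CC[C@H:4]1[N:1](C)[O:3][C@@:5](C)(OC)[CH2:8]1`, C4-C8 forms and O3-C5 forms: these are the substituted carbon at oxygen paths. Two bonds form on every path, C4-N1 drops to a single bond, and C5-C8 drops to a single bond. Either way the new ring holds C4, N1, O3, C5 and C8. With C5 bonded to C4, C5 carries one oxygen, that of the methoxy group. With C5 bonded to O3, C5 carries two oxygens, O3 and the methoxy oxygen.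

The other choice goes by name: each pairing comes as an endo and an exo path, with the methyl group on the alkene as the reference group. The pairing with C5 at carbon gives `CC[C@@H:4]1[N:1](C)[O:3][CH2:8][C@:5]1(C)OC` on its endo path and `CC[C@@H:4]1[N:1](C)[O:3][CH2:8][C@@:5]1(C)OC` on its exo path. The pairing with C5 at oxygen gives `CC[C@@H:4]1[CH2:8][C@:5](C)(OC)[O:3][N:1]1C` on its endo path and `CC[C@@H:4]1[CH2:8][C@@:5](C)(OC)[O:3][N:1]1C` on its exo path. Within each pairing, the two products differ in the configuration at C5.

Four questions are open. How far have the two new bonds come at each transition state? How evenly do they share that progress? How high is each barrier, and do the pairing and the name separate the paths? What goes along with the barrier?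

For the progress of the bonds, the bond orders are of Wiberg's kind, in the IAO basis and the charges are IAO charges, at B3LYP-D3(BJ)/def2-SVP. Take the pairing in which C4-C5 and O3-C8 are the new bonds. The two forming bonds have made 44% of their change in bond order on average at the transition state of the endo substituted carbon at carbon path, and the transition state of the endo substituted carbon at carbon path is central. On its exo partner, the two forming bonds have made 41% of their change in bond order on average at the transition state of the exo substituted carbon at carbon path, and the transition state of the exo substituted carbon at carbon path is central. The other pairing has C4-C8 and O3-C5 as its new bonds. The two forming bonds have made 33% of their change in bond order on average at the transition state of the endo substituted carbon at oxygen path, and the transition state of the endo substituted carbon at oxygen path is early. On its exo partner, the two forming bonds have made 35% of their change in bond order on average at the transition state of the exo substituted carbon at oxygen path, and the transition state of the exo substituted carbon at oxygen path is early.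

How evenly do the two new bonds share the progress? In rising order of the synchronicity at the transition state: the endo substituted carbon at oxygen path, 0.78, and the exo substituted carbon at oxygen path, 0.79, about the same; the exo substituted carbon at carbon path, 0.96, and the endo substituted carbon at carbon path, 0.99, about the same.

The barriers come next: unless something else is named, barriers are counted from the separated molecules and given in electronic energy, in the gas phase, at ωB97M-V/def2-TZVP//B3LYP-D3(BJ)/def2-SVP. Across the series, in rising order of the barrier in electronic energy above the separated molecules at ωB97M-V/def2-TZVP//B3LYP-D3(BJ)/def2-SVP in the gas phase: the exo substituted carbon at oxygen path, 15.4 kcal/mol, and the endo substituted carbon at oxygen path, 15.8 kcal/mol, about the same; the exo substituted carbon at carbon path, 24.8 kcal/mol; the endo substituted carbon at carbon path, 26.5 kcal/mol. Within the pairing with C5 at oxygen, the barrier in electronic energy above the separated molecules at ωB97M-V/def2-TZVP//B3LYP-D3(BJ)/def2-SVP in the gas phase of the exo substituted carbon at oxygen path and that of the endo substituted carbon at oxygen path lie 0.4 kcal/mol apart, which counts as about the same. For these two paths, the exo substituted carbon at oxygen path and the endo substituted carbon at oxygen path lie too close to name a winner. Across the two exo paths, the barrier in electronic energy above the separated molecules at ωB97M-V/def2-TZVP//B3LYP-D3(BJ)/def2-SVP in the gas phase of the exo substituted carbon at oxygen path lies 9.4 kcal/mol below that of the exo substituted carbon at carbon path. The calculation finds a range of 11.1 kcal/mol between the lowest and the highest value of the barrier in electronic energy above the separated molecules at ωB97M-V/def2-TZVP//B3LYP-D3(BJ)/def2-SVP in the gas phase in the series.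

Does the progress of the forming bonds at the transition state go along with the barrier here?

Among the four paths, in every pair that differs in both, the lower barrier in electronic energy above the separated molecules at ωB97M-V/def2-TZVP//B3LYP-D3(BJ)/def2-SVP in the gas phase goes with the smaller mean share of their change in bond order that the two forming bonds have made at the transition state; in one further pair the barrier differs though that share does not.

Now the charge on O3 at the transition state. In rising order of the charge on O3 at the transition state: the endo substituted carbon at oxygen path, -0.52 e, and the exo substituted carbon at oxygen path, -0.52 e, about the same; the exo substituted carbon at carbon path, -0.43 e, and the endo substituted carbon at carbon path, -0.42 e, about the same. Does the charge on O3 go along with the barrier here?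

Among the four paths, in every pair that differs in both, the lower barrier in electronic energy above the separated molecules at ωB97M-V/def2-TZVP//B3LYP-D3(BJ)/def2-SVP in the gas phase goes with the more negative charge on O3 at the transition state; in one further pair the barrier differs though that charge does not.

The alkene carbons carry charges as well. The calculation places 0.16 e on C5 at the transition state of the endo substituted carbon at carbon path and -0.26 e on C8. The endo path of the other pairing shows -0.36 e on C8 at the transition state of the endo substituted carbon at oxygen path and 0.26 e on C5.

Now the reaction energies. In rising order of the reaction energy in electronic energy between the separate, relaxed molecules of the two sides at ωB97M-V/def2-TZVP//B3LYP-D3(BJ)/def2-SVP in the gas phase: the exo substituted carbon at oxygen path, -35.5 kcal/mol, and the endo substituted carbon at oxygen path, -34.7 kcal/mol, about the same; the endo substituted carbon at carbon path, -23.4 kcal/mol, and the exo substituted carbon at carbon path, -23.0 kcal/mol, about the same. Does the reaction energy go along with the barrier here?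

Among the four paths, in every pair that differs in both, the lower barrier in electronic energy above the separated molecules at ωB97M-V/def2-TZVP//B3LYP-D3(BJ)/def2-SVP in the gas phase goes with the lower reaction energy between the separate, relaxed molecules of the two sides; in one further pair the barrier differs though the reaction energy does not.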